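In `C[N-:8][N+:1]#[C:6]c1ccc(F)cc1.N#C/[CH:4]=[CH:7]/C#N>>C[N:8]1[N:1]=[C:6](c2ccc(F)cc2)[C@@H:4](C#N)[C@@H:7]1C#N` two bonds have to be made, C6-C4 and N8-C7, and two multiple bonds have to give way, C6-N1 and C4-C7. As drawn, from left to right, this step is a 1,3-dipolar cycloaddition of a nitrile imine to an alkene.

What is the molecule on the left? The structure `C[N-:8][N+:1]#[C:6]c1ccc(F)cc1` is a chain of three atoms, N8, N1 and C6. N8 carries a methyl group and the formal negative charge. N1 carries the formal positive charge and is joined to C6 by a triple bond. C6 carries a phenyl ring with fluorine in the para position.

What is its partner? The structure `N#C/[CH:4]=[CH:7]/C#N` has one double bond, between C4 and C7. Each of these two carbons carries one hydrogen and one cyano group, and the two cyano groups are drawn trans across the double bond.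

Which ends meet? C6, the carbon end of the chain, bonds to C4. N8, the nitrogen end, bonds to C7. N1 stands in the middle of the chain and takes no new partner.

What becomes of the multiple bonds? C6-N1 drops to a double bond. C4-C7 drops to a single bond. The link between the two nitrogens is drawn single on both sides of the arrow.

What is new in the product, `C[N:8]1[N:1]=[C:6](c2ccc(F)cc2)[C@@H:4](C#N)[C@@H:7]1C#N`? The two new bonds close a ring of five atoms, and the formal charges are gone. N8 now bears its methyl group and C7, C6 bears its aryl ring and C4, and C4 and C7 are stereocentres, each with its hydrogen and its cyano group.

Barriers from the complex of the two partners, in electronic energy, in the gas phase, on geometries optimised at B3LYP-D3(BJ)/def2-SVP. At M06-2X/def2-TZVP the saddle point lies 3.3 kcal/mol below the separated molecules and above the complex to which they first bind, 8.1 kcal/mol below them: the barriers here count from that complex.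

From M06-2X/def2-TZVP to ωB97M-V/def2-TZVP this step's barrier goes from 4.8 kcal/mol to 4.1 kcal/mol: by -0.7 kcal/mol. In its class, 285 steps computed alike, the same change comes to -1.0 kcal/mol in the median and to between -1.4 kcal/mol and -0.5 kcal/mol in eight of ten: this step lies inside that span. In eight of ten or more of these steps the class's median, added to the barrier at M06-2X/def2-TZVP, gave the barrier at ωB97M-V/def2-TZVP to within 0.5 kcal/mol: on a next step of the class computed alike allow for that much. For this step the sum is 3.8 kcal/mol and the barrier at ωB97M-V/def2-TZVP 4.1 kcal/mol: 0.3 kcal/mol apart, within the allowance; with nothing added the two barriers lie 0.7 kcal/mol apart; this step is itself among the 285 steps counted.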